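Start with what the forecaster could see: the structures, the bonds that change, the level and the medium. What could it not see? Any number from the calculation. You get the same view now: `COC(=O)C[C:1]1=[C:7](Cl)[CH2:9][O:6][C:3](=O)[CH2:4]1>>COC(=O)C[C:1]([C:7](Cl)=[CH2:9])=[CH2:4].O=[C:3]=[O:6]`.

The step drawn here, read from left to right, is a retro-hetero-Diels-Alder loss of carbon dioxide from a 3,6-dihydro-2-pyranone to a diene.

Read the left side with me. You have a six-membered ring with one drawn double bond in it. C1 and C7 share that double bond; C7 carries the chlorine, and C1 carries a methylene chain ending in the ester group. From C7 you pass to the methylene C9, then to O6, then to the carbonyl carbon C3, then to the methylene C4, and C4 closes the ring back to C1. Which bonds go? C4-C3 and C9-O6 break. C4-C1 and C7-C9 each rise to a double bond, C1-C7 drops to a single bond, and O6-C3 rises to a double bond in carbon dioxide.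

How high should the barrier be? The forecaster reasoned that the great stability of departing carbon dioxide would drive the extrusion. It expected the ring itself to hold nothing in reserve. From those two thoughts the forecaster judged how high the barrier should stand.

And what of the two breaking bonds? The forecaster judged C9-O6 to be the weaker and more polar bond. The forecaster pictured both bonds stretched but still unsevered at the transition state, with the diene partly formed. It expected C4-C3 to be the longer of the two. It concluded that the transition state would be central.

Now to the calculation, and to energies. Barriers are counted from the minimum at the reactant end of the path; unless something else is named they are given in electronic energy, in the gas phase, at ωB97M-V/def2-TZVP//B3LYP-D3(BJ)/def2-SVP. How do the two ends of the path compare? The calculation has a reaction energy of -1.4 kcal/mol in electronic energy between the minima at the two ends of the path at ωB97M-V/def2-TZVP//B3LYP-D3(BJ)/def2-SVP in the gas phase. And the climb between them? The saddle point, with a single imaginary frequency of 552i cm-1, comes out at a 45.8 kcal/mol barrier in electronic energy above the minimum at the reactant end of the path at ωB97M-V/def2-TZVP//B3LYP-D3(BJ)/def2-SVP in the gas phase. The blind forecast of 37.0 kcal/mol for the barrier in electronic energy above the minimum at the reactant end of the path at ωB97M-V/def2-TZVP//B3LYP-D3(BJ)/def2-SVP in the gas phase came out 8.8 kcal/mol too low.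

Next, the lengths. The optimised structures have C4-C3 at 1.52 Å at the reactant end of the path and C4-C3 at 1.77 Å at the transition state. The forecast of 2.25 Å for C4-C3 came out 0.48 Å too long. On the oxygen side of the ring you find C9-O6 at 1.42 Å at the reactant end of the path and C9-O6 at 2.17 Å at the transition state. The forecast of 2.05 Å for C9-O6 came out 0.12 Å too short, which counts as a hit.

Turn now to the bonds themselves: charges are IAO charges and bond orders are Wiberg bond orders in the IAO basis, at B3LYP-D3(BJ)/def2-SVP. The two breaking bonds show a C4-C3 bond order of 0.61 at the transition state and a C9-O6 bond order of 0.29. C4-C3 has made 37% of its change in bond order, and C9-O6 has made 70% of its change in bond order. On the forming side the structure has a C4-C1 bond order of 1.28, a C7-C9 bond order of 1.49 and an O6-C3 bond order of 1.51. The remaining bond of the set shows a C1-C7 bond order of 1.33. Along the path the bonds change in one stage. The two breaking bonds have made 53% of their change in bond order on average at the transition state. Where does that place the transition state on the path? The blind forecast that the transition state would be central holds: the transition state is central.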